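`O=[c:7]1[o:5][c:4](-c2ccncc2)[n:3][s:9]1`

Note to self on this pair. Both reactants share one five-membered ring, running C7, O5, C4, N3, S9 and back to C7. C7 carries the carbonyl oxygen and sits between S9 and O5, while C4 sits between O5 and N3. The varied group is on C4: `O=[c:7]1[o:5][c:4](-c2ccncc2)[n:3][s:9]1` has a 4-pyridyl ring there, and `COc1ccc(-[c:4]2[n:3][s:9][c:7](=O)[o:5]2)cc1` has a 4-methoxyphenyl ring. That puts the change directly on a reacting atom. Two bonds break, C4-O5 and S9-C7. C7 and O5 leave as carbon dioxide, and C4, N3 and S9 stay with the aryl group as a chain. For the 4-pyridyl member the whole step is `O=[c:7]1[o:5][c:4](-c2ccncc2)[n:3][s:9]1>>O=[C:7]=[O:5].c1cc([C:4]#[N+:3][S-:9])ccn1`.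

The forecaster reasoned that C4 would take on partial positive charge as O5 departed. A group conjugated to C4 should stabilise that charge separation by pushing electron density toward it. The forecaster expected the methoxy group to do this through its ring. It reasoned that the 4-pyridyl ring would do the opposite and withdraw density from C4. The forecaster thought the ring between the group and C4 would damp the effect. The forecaster concluded that the 4-methoxyphenyl member would have the lower barrier, and it guessed a figure for the gap.

Energies are given in electronic energy at ωB97M-V/def2-TZVP//B3LYP-D3(BJ)/def2-SVP in the gas phase, unless something else is named, and a barrier is counted from the reactant at its lowest located minimum. The blind forecast that the 4-methoxyphenyl member would have the lower barrier holds: the barrier in electronic energy above the reactant at its lowest located minimum at ωB97M-V/def2-TZVP//B3LYP-D3(BJ)/def2-SVP in the gas phase for the 4-pyridyl member, 43.1 kcal/mol, is higher than that for the 4-methoxyphenyl member, 40.5 kcal/mol. On the size of the gap, the blind forecast of 2.0 kcal/mol for the gap by which the 4-methoxyphenyl member would lie below the other, both barriers taken in electronic energy above the reactant at its lowest located minimum at ωB97M-V/def2-TZVP//B3LYP-D3(BJ)/def2-SVP in the gas phase, came out 0.6 kcal/mol too small, which counts as a hit. With the group on C4 swapped, the barrier in electronic energy above the reactant at its lowest located minimum at ωB97M-V/def2-TZVP//B3LYP-D3(BJ)/def2-SVP in the gas phase of the 4-pyridyl member lies 2.6 kcal/mol above that of the 4-methoxyphenyl member.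

Now the transition states, bond by bond. By bond order is meant the Wiberg bond order in the IAO basis, by charge the IAO charge, at B3LYP-D3(BJ)/def2-SVP. The group stands on C4, and the bond to ask about is C4-O5, set against S9-C7. C4-O5 is further along than S9-C7 at the transition state of the 4-pyridyl member. At the transition state of the 4-methoxyphenyl member, C4-O5 is further along than S9-C7. Across the pair, the two members are about the same in the share of its change in bond order that C4-O5 has made, the share of its change in bond order that S9-C7 has made, the charge on C4, the charge on S9 and the charge on C7, all at the transition state. For the position along the path, the transition state is late in both members. O5 carries -0.42 e on O5 at the transition state of the 4-pyridyl member, against -0.44 e on O5 at the transition state of the 4-methoxyphenyl member.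

As for where the step ends, the reaction energy in electronic energy between the separate, relaxed molecules of the two sides at ωB97M-V/def2-TZVP//B3LYP-D3(BJ)/def2-SVP in the gas phase for the 4-methoxyphenyl member, 21.8 kcal/mol, and that for the 4-pyridyl member, 22.5 kcal/mol, are about the same. One last look at the pair: the barrier in electronic energy above the reactant at its lowest located minimum at B3LYP-D3(BJ)/def2-SVP in the gas phase for the 4-pyridyl member, 34.8 kcal/mol, is higher than that for the 4-methoxyphenyl member, 33.4 kcal/mol.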